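Reading `CN1[CH2:3][CH:6]=[C:9](c2ccc(Br)cc2)[CH2:1]1>>Cn1[cH:3][cH:6][c:9](-c2ccc(Br)cc2)[cH:1]1.[H][H]` for the bonds to be made and broken: H3-H1 forms, H3-C3 breaks, C1-H1 breaks. As drawn, from left to right, this step is a loss of dihydrogen from a five-membered ring (a 1,4-elimination across the ring).

Note to self, start with the reactant, `CN1[CH2:3][CH:6]=[C:9](c2ccc(Br)cc2)[CH2:1]1`. It is a dihydropyrrole: a five-membered ring of one nitrogen and four carbons, with one carbon-carbon double bond in the ring. Going round from the nitrogen, the ring atoms are C3, C6, C9 and C1, and C1 closes back onto the nitrogen. The nitrogen carries a methyl group. C3 is a methylene carbon, bonded to the nitrogen and to C6, and it carries H3 and a second hydrogen. C1 is the other methylene carbon, bonded to the nitrogen and to C9, and it carries H1 and a second hydrogen. The two departing hydrogens therefore start on the two carbons flanking the nitrogen, one on each. C6 carries one hydrogen and is double-bonded to C9. C9 carries no hydrogen; its substituent is the aryl group, a phenyl ring with bromine para to the bond to C9.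

H3 and H1 leave as dihydrogen, a molecule of those two atoms alone. In the ring, C6-C9 drops to a single bond, C3-C6 rises to a double bond, and C9-C1 rises to a double bond. The ring product, `Cn1[cH:3][cH:6][c:9](-c2ccc(Br)cc2)[cH:1]1`, is a pyrrole: C3 and C1 now bear one hydrogen each, C6 keeps its one hydrogen, and C9 keeps the aryl group.

On geometries from B3LYP-D3(BJ)/def2-SVP throughout: electronic energies in the gas phase, with barriers from the reactant at its lowest located minimum. The barrier of this step: 45.7 kcal/mol at B3LYP-D3(BJ)/def2-SVP; 46.5 kcal/mol at B3LYP-D3(BJ)/def2-TZVP; the move, +0.8 kcal/mol. Its class, 149 steps computed alike, has a median of +0.9 kcal/mol for that change, with eight of ten from +0.3 kcal/mol to +1.7 kcal/mol: this step lies inside that span. For a next step of this class computed alike: add the class's median to the barrier at B3LYP-D3(BJ)/def2-SVP and allow for 0.8 kcal/mol: so near the sum came to the barrier at B3LYP-D3(BJ)/def2-TZVP in eight of ten or more of these steps. Held against this step: the sum, 46.6 kcal/mol, lies 0.1 kcal/mol from the barrier at B3LYP-D3(BJ)/def2-TZVP, 46.5 kcal/mol: inside the allowance.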